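Look at which groups sit on the reacting atoms of this reaction: `C[C@@:5](c1ccc(F)cc1)([CH3:4])[O:9][CH:8]=[O:3]>>C[C:5](c1ccc(F)cc1)=[CH2:4].[O:9]=[CH:8][OH:3]`. The step drawn here, read from left to right, is an ester pyrolysis (syn elimination of an acid from a carboxylic or carbonic ester).

What does C5 carry? Four groups: an unlabelled methyl group, a fluorophenyl ring with its fluorine para to C5, the methyl carbon C4, and the ester oxygen O9. C5 bears no hydrogen of its own. What sits next to it? On one side you have C4, which holds three hydrogens, and one of them is called H4 here. On the other side you have O9, joined to C8. C8 bears one hydrogen and a double bond to O3, and O3 has no other partner. So you are looking at a formate ester on a tertiary carbon, with C5 as the carbon attached to the ester oxygen.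

Which bonds change? The H4-C4 bond breaks, the H4-O3 bond forms, and the C5-O9 bond breaks. Three further bonds change their order: C4-C5 rises to a double bond, O9-C8 rises to a double bond, and C8-O3 drops to a single bond. Which atoms take part? H4, C4, C5, O9, C8 and O3: at the saddle point these reacting atoms form a ring of six atoms. What do you end with? Two molecules: `[CH2:4]=[C:5](C)c1ccc(F)cc1`, where C4 is now a methylene end and C5 keeps its methyl group and its ring, and `[O:9]=[CH:8][OH:3]`, where O3 bears the former H4 and C8 keeps its hydrogen.

Gas phase, electronic energies, barriers from the reactant at its lowest located minimum; the geometries come from B3LYP-D3(BJ)/def2-SVP. From M06-2X/def2-TZVP to ωB97M-V/def2-TZVP this step's barrier goes from 46.2 kcal/mol to 43.8 kcal/mol: by -2.4 kcal/mol. Eight of ten of the 151 steps of its class computed alike show a move between -2.8 kcal/mol and -1.5 kcal/mol, with a median of -2.5 kcal/mol: this step lies inside that span. Add the class's median to a barrier at M06-2X/def2-TZVP: in eight of ten or more of these steps the sum lay within 1.0 kcal/mol of the barrier at ωB97M-V/def2-TZVP; on a next step of the class allow for as much. This step's own sum, 43.7 kcal/mol, misses its barrier at ωB97M-V/def2-TZVP by 0.1 kcal/mol: within the allowance; with nothing added the two barriers lie 2.4 kcal/mol apart; this step is itself among the 151 steps counted.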